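`CC(=O)/[CH:1]=[N+:5](\C)[CH2-:9].C[CH:2]=[CH2:3]>>CC(=O)[C@H:1]1[N:5](C)[CH2:9][C@H:2](C)[CH2:3]1`

`CC(=O)/[CH:1]=[N+:5](\C)[CH2-:9].CO[CH:2]=[CH2:3]>>CO[C@H:2]1[CH2:9][N:5](C)[C@H:1](C(C)=O)[CH2:3]1`

One class holds both reactions shown: taken from left to right as drawn, either one is a 1,3-dipolar cycloaddition of an azomethine ylide to an alkene.

Common to both reactions is one molecule on the left-hand side: C1 carries an acetyl group and is joined by a double bond to N5, which bears a methyl group, a formal positive charge and the methylene end C9 with its formal negative charge. The other molecule on the left-hand side is in each case an alkene with a terminal methylene carbon, C3, joined by a double bond to C2. On the right-hand side of each reaction stands one neutral molecule with a five-membered ring of one nitrogen and four carbons. The ring atoms, in order, are N5, C1, C3, C2 and C9. The right-hand side has two bonds that the left-hand side has not: C1-C3 forms and C9-C2 forms. C3-C2 drops to a single bond, and the carbon-nitrogen double bond of the left-hand side is gone, with a single bond in its place. One group is changed. The methyl member has a methyl group on C2, and the methoxy member has a methoxy group there, bound through its oxygen. On both sides of each reaction that group sits on C2, an atom whose bonds change.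

Lower means more negative or less positive, and a lower member is named only where the two differ by more than 1.0 kcal/mol; right-hand side less left-hand side, taken between the separate, relaxed molecules of the two sides: that is either member's reaction energy; the level B3LYP-D3(BJ)/def2-SVP and the gas phase are common to the four reaction energies; structures are not part of the comparison: reactants and products are those of B3LYP-D3(BJ)/def2-SVP, and so are the harmonic frequencies; free energy is meant at 298.15 K, with each molecule as an ideal gas at 1 atm; where two molecules become one, the free motion of two is traded for vibration in one, and the entropy so lost puts the reaction energy in free energy above the electronic one.

In electronic energy, -53.5 kcal/mol is computed as the reaction energy of the methyl member, -48.0 kcal/mol as that of the methoxy member: the methyl member is lower in reaction energy by 5.5 kcal/mol.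

In free energy the reaction energy of the methyl member is -35.7 kcal/mol and that of the methoxy member -31.1 kcal/mol: the methyl member is lower in reaction energy by 4.6 kcal/mol.

Subtracting the methyl member's reaction energy from the methoxy member's gives the energy of a formal exchange: the methoxy member's reaction forwards, the methyl member's backwards.

Between electronic energy and free energy the shifts in reaction energy are +17.8 kcal/mol for the methyl member, +16.9 kcal/mol for the methoxy member; the difference was +5.5 kcal/mol and becomes +4.6 kcal/mol: a change of 0.9 kcal/mol.

In this class, where 381 pairs of 354 reactions are counted, a reaction energy shifts by 18.6 kcal/mol in the median, a difference by 0.5 kcal/mol (sizes only); eight in ten differences change by 1.0 kcal/mol at most; 298 pairs can be ranked in electronic energy, and in free energy the ranking is unchanged in 278, reversed in none and lost, as too close, in 20; this pair is part of that count.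

Given a further pair from this class, take the difference as it stands in electronic energy and use that value in free energy: eight pairs out of ten stay within 1.0 kcal/mol; in 278 of the 298 ranked pairs the lower member stays the same; the 0.5 kcal/mol of a difference compares with 18.6 kcal/mol for a reaction energy on its own: at least double; whether the harmonic treatment is right in itself, these counts do not say.

For this pair the rule is off by 0.9 kcal/mol, a miss within the 1.0 kcal/mol that covers eight pairs in ten; the ranking is the same both times: the methyl member lies lower in electronic energy and in free energy.

How often such an estimate holds was counted on some computed cases of the class; for further cases it may hold less often.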